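Student: For `CS(=O)(=O)[N:5]=[N+:7]=[N-:8].C[C:6](C)=[CH2:1]>>CS(=O)(=O)[N:5]1[N:7]=[N:8][C:6](C)(C)[CH2:1]1`, which bonds change, and how high is the barrier?

Tutor: Begin with what the drawing shows. Partner A is `CS(=O)(=O)[N:5]=[N+:7]=[N-:8]`, which bears N5, N7 and N8, and partner B is `[CH2:1]=[C:6](C)C`, which bears C1 and C6. In partner A, N5 carries the methylsulfonyl group and N8 is the terminal nitrogen, with N7 between them. In partner B, C6 carries two methyl groups and C1 is a methylene end. Two bonds form, N5-C1 and N8-C6, and a five-membered ring closes. N5-N7 drops to a single bond, and C1-C6 drops to a single bond.

As drawn, from left to right, this step is a 1,3-dipolar cycloaddition of an azide to an alkene.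

That leaves some open questions. Which of the two new bonds has come further at the transition state, and how far along the path does that point lie? Which partner gives electrons, and what does it cost to bend each one into shape?

Bond orders are Wiberg bond orders in the IAO basis and charges are IAO charges, at B3LYP-D3(BJ)/def2-SVP. The optimised structure has N5-C1 at 2.19 Å and N8-C6 at 2.17 Å at the transition state. In bond order, the bond order of N5-C1 at the transition state, 0.32, and that of N8-C6, 0.33, are about the same. The two forming bonds have made 34% of their change in bond order on average at the transition state, and this is an early transition state. Along the path the bonds change in one stage, with a synchronicity of 0.98 at the transition state.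

Now the electrons. Partner B has given up 0.13 e of charge at the transition state, and partner A has taken up 0.13 e of charge at the transition state. On the orbital side, the gap from the HOMO of partner A to the LUMO of partner B at B3LYP-D3(BJ)/def2-SVP, 8.7 eV, is larger than the gap from the HOMO of partner B to the LUMO of partner A at B3LYP-D3(BJ)/def2-SVP, 4.6 eV.

Next come the energies. The setting, unless another is named: electronic energy, ωB97M-V/def2-TZVP//B3LYP-D3(BJ)/def2-SVP, the gas phase, with a barrier measured from the complex of the two partners. Bending each partner into shape has its price: the electronic distortion energy of partner B at B3LYP-D3(BJ)/def2-SVP in the gas phase, 7.8 kcal/mol, is smaller than that of partner A, 26.5 kcal/mol. The contact between the two bent partners brings an electronic interaction energy of -20.4 kcal/mol between the two distorted partners at the transition state at B3LYP-D3(BJ)/def2-SVP in the gas phase.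

How high is the climb from the complex? The calculation gives a barrier of 26.0 kcal/mol above the complex of the two partners, in electronic energy at ωB97M-V/def2-TZVP//B3LYP-D3(BJ)/def2-SVP in the gas phase.

And where does the step end? It closes with a reaction energy of -25.2 kcal/mol between the minima at the two ends of the path, in electronic energy at ωB97M-V/def2-TZVP//B3LYP-D3(BJ)/def2-SVP in the gas phase.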